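When this ring closes, is one of its two new bonds doing the work at the saddle point while the other waits?

The step as drawn: `C[N+:1](=[CH2:9])[N-:8]C(=O)C(F)(F)F.CO[C:4]#[CH:3]>>CO[C:4]1=[CH:3][CH2:9][N:1](C)[N:8]1C(=O)C(F)(F)F`.

The step drawn here, read from left to right, is a 1,3-dipolar cycloaddition of an azomethine imine to an alkyne.

Partner A is `[CH2:9]=[N+:1](C)[N-:8]C(=O)C(F)(F)F`, which bears N1, N8 and C9, and partner B is `[CH:3]#[C:4]OC`, which bears C3 and C4.

Reading the drawing slowly. In partner A, N1 carries the formal plus charge, a methyl group and a double bond to the methylene end C9. N8 sits next to N1 and carries the formal minus charge, and its substituent is a carbonyl group with a trifluoromethyl group on it. Partner B is a terminal alkyne: C3 has its hydrogen, and C4 has the methoxy group.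

The labels fix the connections. C9-C3 forms and N8-C4 forms, so two new bonds have to appear. C9-N1 drops to a single bond, and C3-C4 goes from triple to double. The product, `CO[C:4]1=[CH:3][CH2:9][N:1](C)[N:8]1C(=O)C(F)(F)F`, holds a five-membered ring, with the methyl group still on N1 and the carbonyl group still on N8. The methoxy carbon C4 ends up joined to N8, and the hydrogen-bearing C3 ends up joined to C9.

What is open? How long are the two new bonds at the saddle point? What does each partner pay to take that shape? How high is the barrier, and where does the step end?

Geometry now. The optimised saddle point has 2.04 Å for C9-C3 and 2.87 Å for N8-C4 at the transition state. The finished ring has C9-C3 measuring 1.51 Å at the product end of the path and N8-C4 measuring 1.43 Å.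

Bond orders are Wiberg bond orders in the IAO basis and charges are IAO charges, at B3LYP-D3(BJ)/def2-SVP. How far has each bond come? Here the bond order of N8-C4 at the transition state, 0.09, is smaller than that of C9-C3, 0.41. In terms of progress, C9-C3 has made 40% of its change in bond order at the transition state, and N8-C4 has made 9% of its change in bond order. The two reacting multiple bonds of the drawing stand at a bond order of 1.39 for C9-N1 and a bond order of 2.35 for C3-C4.

And the motion across the saddle point? The structure has a single imaginary frequency of 356i cm-1, and of the stretching of the two forming bonds in the imaginary mode, C9-C3 makes up 89%.

So, the sequence, which was the opening question: along the path C9-C3 changes before N8-C4. Is there an intermediate between the two bond formations? In the calculation, the path runs in one stage. And its place between the two ends? This is an early transition state, and on average the two forming bonds stand at 25% of their change in bond order at the transition state.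

What about the charges at the two ends of N8-C4? C4 carries a charge of 0.16 e on C4 at the reactant end of the path and a charge of 0.23 e on C4 at the transition state. N8 carries a charge of -0.38 e on N8 at the reactant end of the path and a charge of -0.40 e on N8 at the transition state.

Now the energies. Unless the sentence names something else, read every energy as electronic energy at ωB97M-V/def2-TZVP on geometries from B3LYP-D3(BJ)/def2-SVP in the gas phase and every barrier as measured from the separated molecules.

What does it cost to bend each partner into shape? The electronic distortion energy of partner A at B3LYP-D3(BJ)/def2-SVP in the gas phase, 13.6 kcal/mol, is larger than that of partner B, 7.9 kcal/mol. Against this distortion stands an electronic interaction energy of -21.6 kcal/mol between the two distorted partners at the transition state at B3LYP-D3(BJ)/def2-SVP in the gas phase.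

How high is the climb? It comes out as a barrier that comes to 6.3 kcal/mol in electronic energy above the separated molecules at ωB97M-V/def2-TZVP//B3LYP-D3(BJ)/def2-SVP in the gas phase.

And where does the step end? At the ring, the calculation arrives at a reaction energy that comes to -64.9 kcal/mol in electronic energy between the separate, relaxed molecules of the two sides at ωB97M-V/def2-TZVP//B3LYP-D3(BJ)/def2-SVP in the gas phase.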